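Start with the groups on the reacting atoms in `COC(=O)[c:6]1[n:7][n:2][cH:4][n:3][n:5]1.OC[C:10]#[CH:8]>>COC(=O)[C@:6]12[N:7]=[N:2][C@H:4]([N:3]=[N:5]1)[C:10](CO)=[CH:8]2`: the methyl ester group stands on C6, a hydrogen on C4, the hydroxymethyl group on C10, and a hydrogen on C8. As drawn, from left to right, this step is a Diels-Alder reaction of an azine with an alkyne. What are the two molecules on the left? `COC(=O)[c:6]1[n:7][n:2][cH:4][n:3][n:5]1` is a six-membered ring of four nitrogens and two carbons, and `[CH:8]#[C:10]CO` is a three-carbon alcohol with a triple bond at its end. And on the right? `COC(=O)[C@:6]12[CH:8]=[C:10](CO)[C@H:4]([N:2]=[N:7]1)[N:3]=[N:5]2` is a single molecule, a bicycle with two bridgehead carbons and three bridges of two atoms each. Where do you find the reacting atoms of the azine? C6 and C4 stand opposite each other across its ring, and they are the bridgeheads of the product. Which bonds are new? Two bonds form, C6-C8 and C4-C10: the ester-bearing carbon takes the alkyne's hydrogen-bearing end, and the azine's hydrogen-bearing carbon takes the alkyne carbon with the hydroxymethyl group. Which bonds are gone? As drawn, none breaks outright. What do you see in the bonds of the azine ring? C6-N7, C6-N5, N2-C4 and N3-C4 each drop to a single bond, and N7-N2 and N5-N3 each rise to a double bond. C8-C10 is a triple bond on the left and a double bond on the right. The class is one in which two molecules become one; the level is B3LYP-D3(BJ)/def2-SVP in the gas phase, for geometries and harmonic frequencies too; both reaction energies are taken between the separate, relaxed molecules of the two sides, the reactant side's energy being taken off the product side's. This step's reaction energy: -47.5 kcal/mol in electronic energy, -44.0 kcal/mol with zero-point energy; the correction is +3.5 kcal/mol. The correction is a change in zero-point energy, the energy that every vibration keeps even at absolute zero: where two molecules join, part of their translation and rotation turns into new vibrations, which add to the product side's zero-point energy. Class aside, over 30,156 computed steps in which two molecules become one, none larger than 28 non-hydrogen atoms, the corrections have +4.5 kcal/mol as their median, and four in five of them lie from +3.4 kcal/mol to +5.6 kcal/mol; a step of an unknown class can go by the rule by the count of molecules: add 4.5 kcal/mol to its electronic reaction energy, with a margin of 1.1 kcal/mol. That count is mostly of cycloadditions, though, and a whole class of any kind can lie outside its margin. +3.5 kcal/mol is the median correction of 182 counted steps of this one class; four in five of them lie from +3.0 kcal/mol to +3.9 kcal/mol; the step told here stands inside that range. For a further step of the class: add 3.5 kcal/mol to its electronic reaction energy to obtain the one with zero-point energy; margin 0.5 kcal/mol, that range's farthest reach from its median, which covers at least four in five of the counted steps; the margins told here describe the correction's spread, not the reaction energy's accuracy. Worked on this step, the rule by the count of molecules gives -43.0 kcal/mol; the calculation has -44.0 kcal/mol; the two lie 1.0 kcal/mol apart, inside the count's margin of 1.1 kcal/mol. With the class's median, -47.5 kcal/mol plus 3.5 kcal/mol, the estimate for this step, -44.0 kcal/mol, meets the computed value to the tenth; here the class's rule comes nearer.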